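What is "the barrier" of this step, when one saddle point can carry several different numbers?

Let us begin with the step as drawn: `C[CH:3]=[N+:6]=[N-:2].COc1ccccc1C[C:1]#[CH:8]>>COc1ccccc1C[C:1]1=[CH:8][N:2]=[N:6][C@H:3]1C`. Now read the groups on the reacting atoms. C3 carries a methyl group and a hydrogen and is bound to N6, and N2 is the terminal nitrogen. C8 is the terminal alkyne carbon with its hydrogen, while C1 bears a methylene group leading to a benzene ring with an ortho methoxy group.

C3-C1 forms and N2-C8 forms in the same step. The product ring holds five atoms, C1-C8 drops from a triple to a double bond, and C3-N6 drops to a single bond. As drawn, from left to right, this step is a 1,3-dipolar cycloaddition of a diazo compound to an alkyne.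

The forecaster reasoned that the methyl group on C3 would make that carbon more nucleophilic. It judged the alkyne unactivated and the methoxy group too remote to act on C1 or C8. It also expected contact between the methyl group and the benzyl group when C3 attacks C1, and it reasoned that this would push the barrier up. The forecaster reasoned that two pi bonds would be traded for two sigma bonds, and it expected a strongly exothermic reaction.

Now for numbers. From here on, unless the sentence names something else, read every energy as electronic energy at ωB97M-V/def2-TZVP on geometries from B3LYP-D3(BJ)/def2-SVP in the gas phase and every barrier as measured from the separated molecules. For the bare electronic energy the calculation finds a barrier that comes to 13.9 kcal/mol in electronic energy above the separated molecules at ωB97M-V/def2-TZVP//B3LYP-D3(BJ)/def2-SVP in the gas phase. The blind forecast of 17.0 kcal/mol for the barrier in electronic energy above the separated molecules at ωB97M-V/def2-TZVP//B3LYP-D3(BJ)/def2-SVP in the gas phase proved 3.1 kcal/mol too high.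

That is only the first kind of energy. Zero-point energy comes next, with a barrier that comes to 15.4 kcal/mol in electronic energy with zero-point energy above the separated molecules at ωB97M-V/def2-TZVP//B3LYP-D3(BJ)/def2-SVP in the gas phase. Enthalpy brings a barrier that comes to 14.7 kcal/mol in enthalpy above the separated molecules at ωB97M-V/def2-TZVP//B3LYP-D3(BJ)/def2-SVP in the gas phase.

The free energy of activation is the difference in Gibbs free energy between the saddle point and the starting molecules, the quantity that enters the rate of the step.

The harmonic treatment stands at a barrier that comes to 28.6 kcal/mol in free energy (harmonic, 1 atm) above the separated molecules at ωB97M-V/def2-TZVP//B3LYP-D3(BJ)/def2-SVP in the gas phase. With the low modes treated after Grimme, we arrive at a barrier that comes to 29.1 kcal/mol in free energy (low modes after Grimme, 1 atm) above the separated molecules at ωB97M-V/def2-TZVP//B3LYP-D3(BJ)/def2-SVP in the gas phase. Changing the standard state leaves us with a barrier that comes to 26.7 kcal/mol in free energy (harmonic, 1 M) above the separated molecules at ωB97M-V/def2-TZVP//B3LYP-D3(BJ)/def2-SVP in the gas phase. The same standard state with the Grimme treatment yields a barrier that comes to 27.2 kcal/mol in free energy (low modes after Grimme, 1 M) above the separated molecules at ωB97M-V/def2-TZVP//B3LYP-D3(BJ)/def2-SVP in the gas phase.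

Now keep the geometries and change only the method. Level after level on the same structures (the saddle point and the minima on both sides, from B3LYP-D3(BJ)/def2-SVP), the barrier in electronic energy above the separated molecules in the gas phase reads 10.1 kcal/mol at B3LYP-D3(BJ)/def2-SVP, 12.3 kcal/mol at M06-2X/6-31G(d), 12.8 kcal/mol at ωB97X-D/def2-SVP, 15.7 kcal/mol at ωB97X-D/def2-TZVP and 13.9 kcal/mol at ωB97M-V/def2-TZVP. Take the second of these: set against B3LYP-D3(BJ)/def2-SVP, M06-2X/6-31G(d)//B3LYP-D3(BJ)/def2-SVP raises the barrier, counted from the separated molecules, by 2.2 kcal/mol; both barriers are in electronic energy in the gas phase. Moving along the series, set against B3LYP-D3(BJ)/def2-SVP, ωB97X-D/def2-SVP//B3LYP-D3(BJ)/def2-SVP raises the barrier, counted from the separated molecules, by 2.7 kcal/mol; both barriers are in electronic energy in the gas phase. Then, set against B3LYP-D3(BJ)/def2-SVP, ωB97X-D/def2-TZVP//B3LYP-D3(BJ)/def2-SVP raises the barrier, counted from the separated molecules, by 5.6 kcal/mol; both barriers are in electronic energy in the gas phase.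

The surroundings enter last. With the first continuum treatment, the barrier, counted from the separated molecules, rises by 1.7 kcal/mol on the way from the gas phase into a conductor-like polarizable continuum model of acetonitrile, at B3LYP-D3(BJ)/def2-SVP, in electronic energy. Beside it, the barrier, counted from the separated molecules, rises by 1.6 kcal/mol on the way from the gas phase into the SMD (solvation model based on density) continuum model of acetonitrile, at B3LYP-D3(BJ)/def2-SVP, in electronic energy. For the other solvent, the barrier, counted from the separated molecules, moves by 1.0 kcal/mol on the way from the gas phase into a conductor-like polarizable continuum model of toluene, at B3LYP-D3(BJ)/def2-SVP, in electronic energy: the two values count as about the same. Finally, the barrier, counted from the separated molecules, rises by 1.2 kcal/mol on the way from the gas phase into the SMD (solvation model based on density) continuum model of toluene, at B3LYP-D3(BJ)/def2-SVP, in electronic energy.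

Where does the step lead? The path has a reaction energy that comes to -51.2 kcal/mol in electronic energy between the minima at the two ends of the path at B3LYP-D3(BJ)/def2-SVP in the gas phase. It also has a reaction energy that comes to -54.7 kcal/mol in electronic energy between the minima at the two ends of the path at ωB97M-V/def2-TZVP//B3LYP-D3(BJ)/def2-SVP in the gas phase. The two sides have a reaction energy that comes to -60.0 kcal/mol in electronic energy between the separate, relaxed molecules of the two sides at ωB97M-V/def2-TZVP//B3LYP-D3(BJ)/def2-SVP in the gas phase. The blind forecast of -48.0 kcal/mol for the reaction energy in electronic energy between the separate, relaxed molecules of the two sides at ωB97M-V/def2-TZVP//B3LYP-D3(BJ)/def2-SVP in the gas phase proved 12.0 kcal/mol too high.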